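Drawn in full, the step is `COC(=O)C[C:3]#[N+:2][S-:8].C=CC[CH:6]=[CH2:9]>>C=CC[C@@H:6]1[C:3](CC(=O)OC)=[N:2][S:8][CH2:9]1`. C3 carries a methylene group, and that methylene bears the methyl ester, which places the ester group one carbon away from C3. C3 is triply bonded to N2, which has the formal positive charge. N2 is bonded to S8, which has the formal negative charge and no other neighbour. In the alkene partner, C6 carries the allyl chain, while C9 is a bare methylene end.

As drawn, from left to right, this step is a 1,3-dipolar cycloaddition of a nitrile sulfide to an alkene.

The labels show how the atoms pair up: C3, the carbon of the nitrile sulfide, is joined to C6, the alkene carbon with the chain, and S8 is joined to C9, the methylene end. Two bonds form, C3-C6 and S8-C9. C6-C9 drops to a single bond. C3-N2 is drawn triple on the left and double on the right. The product has a five-membered ring that holds one sulfur and one nitrogen. Going round that ring from C3, the atoms are N2, S8, C9 and C6. The ester-bearing methylene stays on C3, outside the ring, the terminal alkene of the allyl chain is drawn unchanged, and the product is drawn with no formal charges.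

Along the path below, the level is B3LYP-D3(BJ)/def2-SVP in the gas phase and the energies are given in electronic energy, unless something else is named; a barrier is counted from the complex of the two partners. For the bonds, the bond orders are of Wiberg's kind, in the IAO basis and the charges are IAO charges.

The atoms to look at are C3 and C6, and S8 and C9. 24% into the stretch of the path in which the bonds change, the electronic energy at B3LYP-D3(BJ)/def2-SVP in the gas phase stands at 9.1 kcal/mol above the complex of the two partners; C3-C6 is 2.42 Å long (bond order 0.16), S8-C9 is 2.80 Å long (0.17).

Where does the transition state lie? The transition state lies at 34% of the stretch of the path in which the bonds change.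

How high is the barrier there? The calculation finds a barrier in electronic energy above the complex of the two partners at B3LYP-D3(BJ)/def2-SVP in the gas phase that comes to 10.0 kcal/mol. Beside it stands a barrier in electronic energy above the complex of the two partners at ωB97M-V/def2-TZVP//B3LYP-D3(BJ)/def2-SVP in the gas phase that comes to 13.0 kcal/mol.

How far have the bond changes come at the transition state? Judged by how far the bond changes have come at the transition state, 27% on average (under 40% early, over 60% late), the transition state is early; the per cent of the stretch says where it lies on the way, which is another measure. The path has a single stage.

Past the saddle point, the same two pairs of atoms, C3 and C6, and S8 and C9, are the ones to look at once more. 98% into the stretch of the path in which the bonds change, the electronic energy at B3LYP-D3(BJ)/def2-SVP in the gas phase stands at 30.1 kcal/mol below the complex of the two partners; C3-C6 is 1.57 Å long (bond order 0.95), S8-C9 is 2.13 Å long (0.89). At 98% of that stretch the path is not yet at its end: the energy there lies 11.5 kcal/mol above the minimum at the product end of the path. The step has a -41.6 kcal/mol reaction energy in electronic energy between the minima at the two ends of the path at B3LYP-D3(BJ)/def2-SVP in the gas phase. This step's reaction energy is better taken from ωB97M-V/def2-TZVP, which on the same geometries gives -51.1 kcal/mol.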